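`CCC[C:4]#[N+:7][N-:9]/[CH:6]=[CH:3]/C`

A propyl group sits on C4 and a methyl group on C3; C3 and C6 each carry one hydrogen. The step as drawn is `CCC[C:4]#[N+:7][N-:9]/[CH:6]=[CH:3]/C>>CCC[C:4]1=[N:7][N:9]=[CH:6][C@H:3]1C`.

As drawn, from left to right, this step is a 1,5-electrocyclisation of an N-vinyl nitrile imine.

What stands on the left? The open chain `C/[CH:3]=[CH:6]/[N-:9][N+:7]#[C:4]CCC`, with C4 triple-bonded to N7, N7 bonded to N9, and N9 joined to C6 of the C6-C3 double bond. N7 bears a formal plus charge and N9 a formal minus charge.

What stands on the right? The neutral ring `CCC[C:4]1=[N:7][N:9]=[CH:6][C@H:3]1C`, five-membered, made up of C4, N7, N9, C6 and C3, with the two nitrogens adjacent. In this ring C3 is a stereocentre, bearing the methyl group and a hydrogen.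

Which bonds change? No bond breaks. C4-C3 forms, and it is the one new bond. N9-C6 rises to a double bond, C6-C3 drops to a single bond, and C4-N7 is drawn double on the product side and triple on the reactant side.

Each reaction energy is taken between the reactant and the product, each at its lowest located minimum; one set of geometries, optimised at B3LYP-D3(BJ)/def2-SVP, serves both levels; the energies are electronic, in the gas phase.

The reaction energy of this step is -42.0 kcal/mol at M06-2X/def2-TZVP, -47.7 kcal/mol at ωB97M-V/def2-TZVP; that is a shift of -5.7 kcal/mol.

Over 153 counted steps of this class, the shift has its median at -5.8 kcal/mol; -6.6 kcal/mol to -5.1 kcal/mol holds eight of ten; this step, one of those counted, lies inside that span.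

For a further step in this class, the reaction energy at ωB97M-V/def2-TZVP is estimated as the one at M06-2X/def2-TZVP less 5.8 kcal/mol, usually to within 0.8 kcal/mol, that span's farthest reach from its median; the margin tells how well the one level can stand in for the other in this class, not how accurate either is.

Worked on this step, -42.0 kcal/mol less 5.8 kcal/mol makes -47.8 kcal/mol; the calculation at ωB97M-V/def2-TZVP has -47.7 kcal/mol, a gap of 0.1 kcal/mol, inside the margin; without the median shift the two values lie 5.7 kcal/mol apart.

How often such an estimate holds was counted on some computed cases of the class; for further cases it may hold less often.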